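Two groups stand out in `CC(C)(C)[N+:6](=[CH2:7])[O-:4].CS[C:5]#[CH:1]>>CS[C:5]1=[CH:1][O:4][N:6](C(C)(C)C)[CH2:7]1`: a tert-butyl group on the nitrogen of the nitrone and a methylthio group on one carbon of the alkyne. The step drawn here, read from left to right, is a 1,3-dipolar cycloaddition of a nitrone to an alkyne.

In the nitrone, N6 carries the formal positive charge and is bonded to three neighbours: the tert-butyl group, the methylene end C7 through a double bond, and O4 through a single bond. O4 carries the formal negative charge and bears nothing else. C7 bears two hydrogens and no other group. The tert-butyl group therefore sits on the atom between the two reacting ends of the nitrone, and neither end carries it directly.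

The alkyne is terminal. C1 bears one hydrogen, and C5 bears the sulfur of the methylthio group, so the sulfur stands directly on a reacting carbon.

Two bonds form. C7-C5 joins the methylene carbon to the sulfur-bearing alkyne carbon, and O4-C1 joins the oxygen to the alkyne carbon that bears the hydrogen. In the same step, C7-N6 drops to a single bond and C5-C1 drops from a triple to a double bond. N6 and O4 are joined by a single bond as drawn on both sides. At the saddle point, C1, C5, C7, N6 and O4 form a ring of five atoms.

The product has no formal charges and contains a new five-membered ring, with nitrogen and oxygen side by side and one carbon-carbon double bond. In it, C5 bears the sulfur, C1 its hydrogen, C7 its two hydrogens and N6 the tert-butyl group.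

Both barriers are electronic energies in the gas phase, counted from the separated molecules, on geometries from B3LYP-D3(BJ)/def2-SVP. This step's barrier is 11.3 kcal/mol at M06-2X/def2-TZVP and 10.2 kcal/mol at ωB97M-V/def2-TZVP: it moves by -1.1 kcal/mol. Among the 194 steps of its class computed alike the median move is -1.2 kcal/mol; between -1.9 kcal/mol and -0.8 kcal/mol lie eight of ten: this step lies inside that span. For a next step of this class computed alike: add the class's median to the barrier at M06-2X/def2-TZVP and allow for 0.7 kcal/mol: so near the sum came to the barrier at ωB97M-V/def2-TZVP in eight of ten or more of these steps. For this step the sum is 10.1 kcal/mol and the barrier at ωB97M-V/def2-TZVP 10.2 kcal/mol: 0.1 kcal/mol apart, within the allowance.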